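`C[S@:1](=O)[O:9][CH2:7][C:2]([N+](=O)[O-])=[CH2:8]`

Notes to self: C8-S1 and C7-O9 are the two bonds at stake in `C[S@:1](=O)[O:9][CH2:7][C:2]([N+](=O)[O-])=[CH2:8]>>C[S@@:1](=O)([CH2:8][C:2]([N+](=O)[O-])=[CH2:7])=[O:9]`. As drawn, from left to right, this step is a [2,3] rearrangement of an allyl sulfinate to an allyl sulfone. On the left, sulfur S1 carries a methyl group, a terminal oxygen by a double bond, and O9 by a single bond. O9 is bonded to the methylene carbon C7, C7 is bonded to C2, and C2 is double-bonded to the methylene end C8. C2 also bears the nitro group, drawn with a positive nitrogen and a negative oxygen. On the right stands a methyl sulfone: S1 has its methyl group, two double-bonded oxygens and a single bond to C8. C8 is bonded to C2, and C7 is now the methylene end. C8-S1 is the new bond, and C7-O9 is gone. O9-S1 rises to a double bond, C2-C7 rises to a double bond, and C8-C2 drops to a single bond. On the left, S1 is a stereocentre as drawn, with two different oxygens. On the right, its two oxygens are alike, and the plain structure carries no stereo mark. S1, O9, C7, C2 and C8 are the reacting atoms, a ring of five at the transition state. The two levels differ in how the energy is computed, not in the structures: the geometries are those of B3LYP-D3(BJ)/def2-SVP; the comparison is of electronic energies in the gas phase; each reaction energy is taken between the reactant and the product, each at its lowest located minimum. From M06-2X/def2-TZVP to ωB97M-V/def2-TZVP this step's reaction energy goes from -10.0 kcal/mol to -12.1 kcal/mol, a shift of -2.1 kcal/mol. Over 97 counted steps of this class, the median shift is -2.1 kcal/mol and eight of ten fall between -2.4 kcal/mol and -1.8 kcal/mol; among those counted, this step lies inside that span. On a further step of the class, take 2.1 kcal/mol off its reaction energy at M06-2X/def2-TZVP to estimate the one at ωB97M-V/def2-TZVP, allowing 0.3 kcal/mol, as far as that span reaches from the median; it is the shift's spread that the margin measures: how near either level comes to the true value is another matter. Worked on this step, -10.0 kcal/mol less 2.1 kcal/mol makes -12.1 kcal/mol: the value at ωB97M-V/def2-TZVP, to the tenth.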